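`Cl[C:3]#[N+:1][O-:5].c1coc([C:6]#[N:7])n1`

Two groups stand at the reacting atoms as drawn: a chlorine atom on C3 of `Cl[C:3]#[N+:1][O-:5]`, and an oxazole ring, joined through its carbon between ring oxygen and ring nitrogen, on C6 of `c1coc([C:6]#[N:7])n1`. The reaction reads `Cl[C:3]#[N+:1][O-:5].c1coc([C:6]#[N:7])n1>>Cl[c:3]1[n:1][o:5][c:6](-c2ncco2)[n:7]1`. As drawn, from left to right, this step is a 1,3-dipolar cycloaddition of a nitrile oxide to a nitrile. In the nitrile oxide the chain runs from chlorine through C3 to N1 and on to O5; C3 and N1 share a triple bond, N1 carries a formal positive charge and O5 a formal negative charge, and the molecule as a whole is neutral. C3 bears chlorine as its sole substituent, and O5 is bonded to N1 alone. In the other reactant C6 and N7 share a triple bond; N7 is a terminal atom with no substituent, and C6 is bonded to the oxazole ring, whose own bonds stay as drawn. The two ends of the chain meet the two ends of the nitrile: C3 forms a new bond to N7, and O5 forms a new bond to C6. At the saddle point the reacting atoms C3, N1, O5, C6 and N7 form a ring of five atoms. N1-O5 is drawn as a single bond on both sides of the arrow. C3-N1 and N7-C6 are drawn as triple bonds in the reactants and as bonds within a ring in the product. The product is a neutral oxadiazole with a new five-membered ring, which carries chlorine on C3 and the intact oxazole ring on C6, while N1, O5 and N7 bear no substituent and the formal charges are gone. Geometries from B3LYP-D3(BJ)/def2-SVP; on them electronic energies in the gas phase, barriers from the separated molecules. From B3LYP-D3(BJ)/def2-SVP to ωB97M-V/def2-TZVP this step's barrier goes from 7.5 kcal/mol to 10.7 kcal/mol: by +3.2 kcal/mol. Over 56 steps of the class, computed alike, that change has a median of +3.8 kcal/mol; its middle eight tenths run from +3.1 kcal/mol to +4.5 kcal/mol: this step lies inside that span. What to allow for on a next step of this class computed alike: 0.7 kcal/mol around the barrier at B3LYP-D3(BJ)/def2-SVP with the class's median added, as in eight of ten or more of these steps. For this step too the sum came within the allowance: 11.3 kcal/mol, 0.6 kcal/mol from its barrier at ωB97M-V/def2-TZVP; without the median added the miss is 3.2 kcal/mol; this step is itself among the 56 steps counted.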